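Which bonds have to be made and which broken in `CO[C:4]([CH:9]=[CH2:1])=[CH2:2].C1CC[C:8](=[S:3])C1>>CO[C:4]1=[CH:9][CH2:1][C:8]2(CCCC2)[S:3][CH2:2]1`? C1-C8 and C2-S3 have to be made, and no pair of atoms bonded on the left is parted on the right.

The step drawn here, read from left to right, is a hetero-Diels-Alder reaction of a diene with a thiocarbonyl compound.

What are the two molecules on the left? One is the diene `[CH2:1]=[CH:9][C:4](=[CH2:2])OC`, an open chain of four carbons, C2, C4, C9 and C1 in that order, with the double bonds C4-C2 and C1-C9. The other is cyclopentanethione, `[S:3]=[C:8]1CCCC1`, a five-membered carbon ring that carries a sulfur atom through the double bond C8-S3.

What stands on the right? One molecule, `COC1=CCC2(CCCC2)SC1`. Its new six-membered ring holds five carbons and one sulfur.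

Which drawn bond orders change? C4-C2 drops to a single bond. C1-C9 drops to a single bond. C8-S3 drops to a single bond. C9-C4 rises to a double bond.

What sits at the reacting atoms? C1 and C2 are the methylene ends of the diene. The methoxy group stands on C4, next to C2, and C2 is the end that bonds to S3. C8 is the thione carbon of the left side and the spiro centre of the product.

The two reaction energies told here are taken between the separate, relaxed molecules of the two sides, as the product side's energy less the reactant side's; the class is one in which two molecules become one; everything here is at B3LYP-D3(BJ)/def2-SVP in the gas phase, the geometries and harmonic frequencies too. This step has an electronic reaction energy of -36.7 kcal/mol; with zero-point energy it stands at -32.3 kcal/mol: a correction of +4.4 kcal/mol. Every vibration keeps some energy even at absolute zero, its zero-point energy, and the correction is the change of that energy; two molecules end as one, so free motion has turned into further vibrations, and the product side holds more zero-point energy. For the 30,156 computed steps of whatever class in which two molecules become one, the largest with 28 non-hydrogen atoms, +4.5 kcal/mol is the median correction, and from +3.4 kcal/mol to +5.6 kcal/mol lie four in five; where no class is known, the rule by the count of molecules serves: add 4.5 kcal/mol to the electronic reaction energy and keep a margin of 1.1 kcal/mol. That margin comes from the classes counted, most of them cycloadditions, and holds less often outside them. Among 160 counted steps of this class the median correction is +3.9 kcal/mol; +3.1 kcal/mol to +4.7 kcal/mol holds four in five; the step told here stands inside that range. For a further step of the class: add 3.9 kcal/mol to its electronic reaction energy to obtain the one with zero-point energy; margin 0.8 kcal/mol (how far that range reaches from its median: at least four in five of the counted steps stay within that margin); the two margins come from how far the corrections scatter; the error of the level itself is in neither. The rule by the count of molecules, worked on this step, gives -32.2 kcal/mol where the calculation has -32.3 kcal/mol: 0.1 kcal/mol apart, inside that rule's margin of 1.1 kcal/mol. With the class's median instead, -36.7 kcal/mol plus 3.9 kcal/mol makes -32.8 kcal/mol, 0.5 kcal/mol away from the computed -32.3 kcal/mol, inside the class's margin of 0.8 kcal/mol; here the rule by the count of molecules comes nearer.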